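Which groups sit on the reacting atoms in `[BH3-:4][NH3+:5].Cc1ccc(C[CH:3]=[O:1])cc1>>[BH2:4][NH2:5].Cc1ccc(C[CH2:3][OH:1])cc1`? The boron atom B4 carries H4 and two further hydrogens. It is bonded to the nitrogen atom N5, which carries H5 and two further hydrogens. As drawn, B4 bears a formal negative charge, N5 bears a formal positive charge, and a single line joins them. In the other molecule, C3 is the aldehyde carbon: it holds one hydrogen, a double bond to O1 and a methylene group. That methylene group links C3 to a benzene ring, and the ring carries a methyl group in the para position.

Where do the two named hydrogens end up? Both stand on the former aldehyde group in `Cc1ccc(C[CH2:3][OH:1])cc1`, an alcohol: the former H4 sits on C3 and the former H5 sits on O1. The carbon C3 now holds two hydrogens, and O1 is a hydroxyl oxygen. The hydrogen that left boron is on carbon, and the hydrogen that left nitrogen is on oxygen.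

What remains of the boron and nitrogen partner? It is drawn as `[BH2:4][NH2:5]`. B4 and N5 each hold two hydrogens, and neither shows a formal charge. The ring, its methyl group and the methylene link look the same on both sides of the arrow.

Which bonds must change? H5-N5 breaks and H5-O1 forms. B4-H4 breaks and H4-C3 forms. C3-O1 drops to a single bond. So two bonds form and two break, all in the same step.

How high is the barrier of this step? Each number in a solvent rests on single points at the gas-phase geometries, in electronic energy at B3LYP-D3(BJ)/def2-SVP, and is set against the gas phase; the barrier is counted from the complex of the two partners; up to 0.5 kcal/mol counts as about the same. The calculation gives this step a barrier of 9.8 kcal/mol in the gas phase. For acetonitrile, the conductor-like model raises the barrier by 4.7 kcal/mol; SMD raises it by 6.3 kcal/mol. For toluene, the conductor-like model raises the barrier by 2.6 kcal/mol; SMD raises it by 2.9 kcal/mol. Of the two solvents in the conductor-like model, acetonitrile gives the higher barrier, by 2.1 kcal/mol.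

The charges are IAO charges. The named atoms are O1, C3, B4, N5, H5 and H4 as drawn, and at them H5-O1 and H4-C3 form, H5-N5 and B4-H4 break, and C3-O1 drops to a single bond. Signs aside, the named atoms bear 0.12 e less charge at the transition state than at the reactant end of the path. Take 100 steps computed alike whose named atoms bear over 0.10 e less charge, signs aside, at the transition state: acetonitrile in the conductor-like model lowers the barrier in 30 of them, leaves it about the same in 35 and raises it in 35; this step is among the 35 with the higher barrier; in SMD acetonitrile raises this step's barrier.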